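Bonds to make and break in `C[C:8](N)([OH:4])[CH:2](C)[C:7](C)(C)C>>C[C:8](N)([CH:2](C)[OH:4])[C:7](C)(C)C`: C8-C7 and C2-O4 form, C7-C2 and C8-O4 break. The steps of one class all share one pattern of changing bonds between the same elements; in this step a carbon-carbon bond forms, a carbon-oxygen bond forms, a carbon-carbon bond breaks and a carbon-oxygen bond breaks; the members are steps that start from one molecule, taken from two public data sets and computed anew. The sorting looks at the changing bonds and at which of them share an atom, at nothing beyond in the molecule; the members hold up to 10 non-hydrogen atoms.

Now the atoms, written out for later me. The reactant is an open chain with no ring anywhere, and every bond in it is a single bond. C8 carries four groups and no hydrogen: a methyl group, an amino group, the hydroxyl oxygen O4 and the neighbouring carbon C2. C2 is bonded to C8 and also bears one hydrogen, a methyl group and C7. C7 is the central carbon of a tert-butyl group: three methyl groups sit on it, and its fourth bond goes to C2. O4 has one hydrogen, and C8 is its one neighbour among the non-hydrogen atoms. The amino nitrogen has two hydrogens and carries no label of its own in the step's list of changing bonds. Neither structure has a formal charge on any atom. Both sides count eight carbons, one nitrogen and one oxygen, so the two molecules are isomers. At the saddle point the reacting atoms form a ring of four atoms: C8, O4, C2 and C7. New in the product are C8-C7 and C2-O4: C8 now bears the tert-butyl group in the place of O4, along with its methyl and amino groups, and C2 now bears the hydroxyl group in the place of C7, along with its hydrogen and methyl group. The drawing gives no stereo marks at C8 or C2, though each carries four different groups on both sides.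

Geometries from B3LYP-D3(BJ)/def2-SVP; on them electronic energies in the gas phase, barriers from the minimum at the reactant end of the path. This step's barrier reads 91.9 kcal/mol at B3LYP/def2-SVP and 90.7 kcal/mol at B3LYP-D3(BJ)/def2-SVP, a move by -1.2 kcal/mol. That move has a median of -0.6 kcal/mol in its class (95 steps computed alike) and runs from -1.2 kcal/mol to 0.0 kcal/mol in eight of ten: this step lies at the lower edge of that span. Take the barrier at B3LYP/def2-SVP of a next step computed alike and add the median of its class; the barrier at B3LYP-D3(BJ)/def2-SVP should lie within 0.6 kcal/mol of that: in the class itself that held for eight of ten or more of the steps. Taken as it is, this step's barrier at B3LYP/def2-SVP misses the one at B3LYP-D3(BJ)/def2-SVP by 1.2 kcal/mol; once the median is added the distance is 0.6 kcal/mol (the sum: 91.3 kcal/mol): within the allowance. This step is itself among the 95 steps counted.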